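The step as drawn, `C/[N:7]=[N+:4](\C)[N-:8]c1cccc(Cl)c1.Cl[C:9]#[CH:1]>>C[N:7]1[N:4](C)[N:8](c2cccc(Cl)c2)[C:9](Cl)=[CH:1]1`, has a methyl group on N7, a second methyl group on N4 and a chlorine-bearing phenyl ring on N8; on the other partner, C9 bears chlorine and C1 bears hydrogen. Formal charges stand on N4, positive, and on N8, negative. As drawn, from left to right, this step is a 1,3-dipolar cycloaddition of an azimine to an alkyne. Two bonds form, N7-C1 and N8-C9. The product is a five-membered ring of N7, N4, N8, C9 and C1, in which C1-C9 is drawn double and N7-N4 drops to a single bond.

From the structures one would expect a reactive dipole with high-lying lone pairs on its end nitrogens and a weak nitrogen-nitrogen pi system. The forecaster reasoned that the aryl group on N8 would temper the nucleophilicity of that nitrogen. It thought the chlorine on C9 would lower the alkyne orbitals and polarize the triple bond. These features should set the height of the barrier. For the overall change, the forecaster reasoned that two pi bonds would be traded for two strong nitrogen-carbon sigma bonds. It also reasoned that the charge separation of the dipole would be quenched. The forecaster expected a step that releases energy, with the gain limited by a substituent on every nitrogen of the ring.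

What follows is electronic energy at ωB97M-V/def2-TZVP on geometries from B3LYP-D3(BJ)/def2-SVP in the gas phase wherever nothing else is named, with each barrier counted from the separated molecules. The calculation gives a barrier in electronic energy above the separated molecules at ωB97M-V/def2-TZVP//B3LYP-D3(BJ)/def2-SVP in the gas phase that comes to 13.2 kcal/mol. Concerning that height, the blind forecast of 16.0 kcal/mol for the barrier in electronic energy above the separated molecules at ωB97M-V/def2-TZVP//B3LYP-D3(BJ)/def2-SVP in the gas phase lies 2.8 kcal/mol over the calculated value.

Zero-point energy yields a barrier in electronic energy with zero-point energy above the separated molecules at ωB97M-V/def2-TZVP//B3LYP-D3(BJ)/def2-SVP in the gas phase that comes to 14.1 kcal/mol. At the geometry level, going from electronic energy to electronic energy with zero-point energy at B3LYP-D3(BJ)/def2-SVP in the gas phase moves the barrier, counted from the separated molecules, by 0.9 kcal/mol, which counts as about the same. Enthalpy shows a barrier in enthalpy above the separated molecules at ωB97M-V/def2-TZVP//B3LYP-D3(BJ)/def2-SVP in the gas phase that comes to 13.5 kcal/mol. Free energy brings a barrier in free energy (harmonic, 1 atm) above the separated molecules at ωB97M-V/def2-TZVP//B3LYP-D3(BJ)/def2-SVP in the gas phase that comes to 25.3 kcal/mol. Going from electronic energy to free energy (harmonic, 1 atm) at B3LYP-D3(BJ)/def2-SVP in the gas phase raises the barrier, counted from the separated molecules, by 12.1 kcal/mol. The treatment of low modes after Grimme brings a barrier in free energy (low modes after Grimme, 1 atm) above the separated molecules at ωB97M-V/def2-TZVP//B3LYP-D3(BJ)/def2-SVP in the gas phase that comes to 26.0 kcal/mol.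

The standard state of a free energy is the reference concentration assigned to each species, given as a pressure for a gas and as a molarity for a dissolved species. The harmonic treatment at the molar standard state brings a barrier in free energy (harmonic, 1 M) above the separated molecules at ωB97M-V/def2-TZVP//B3LYP-D3(BJ)/def2-SVP in the gas phase that comes to 23.4 kcal/mol. Low modes after Grimme at that standard state bring a barrier in free energy (low modes after Grimme, 1 M) above the separated molecules at ωB97M-V/def2-TZVP//B3LYP-D3(BJ)/def2-SVP in the gas phase that comes to 24.1 kcal/mol. Going from electronic energy to free energy (low modes after Grimme, 1 M) at B3LYP-D3(BJ)/def2-SVP in the gas phase raises the barrier, counted from the separated molecules, by 10.9 kcal/mol.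

The step ends in the ring. The path has a -57.0 kcal/mol reaction energy in electronic energy between the minima at the two ends of the path at ωB97M-V/def2-TZVP//B3LYP-D3(BJ)/def2-SVP in the gas phase. The geometry level has a -55.3 kcal/mol reaction energy in electronic energy between the minima at the two ends of the path at B3LYP-D3(BJ)/def2-SVP in the gas phase. The calculation also holds a -69.5 kcal/mol reaction energy in electronic energy between the separate, relaxed molecules of the two sides at ωB97M-V/def2-TZVP//B3LYP-D3(BJ)/def2-SVP in the gas phase. The blind forecast of -48.0 kcal/mol for the reaction energy in electronic energy between the separate, relaxed molecules of the two sides at ωB97M-V/def2-TZVP//B3LYP-D3(BJ)/def2-SVP in the gas phase lies 21.5 kcal/mol over the calculated value.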